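`CN(C)C(=O)c1ccc(-[c:5]2[n:8][s:9][c:1](=O)[o:4]2)o1`

Start with what hangs on the reacting ring: C5 carries a furan, and that furan carries a dimethylamide group on its other carbon beside the furan oxygen: `CN(C)C(=O)c1ccc(-[c:5]2[n:8][s:9][c:1](=O)[o:4]2)o1>>CN(C)C(=O)c1ccc([C:5]#[N+:8][S-:9])o1.O=[C:1]=[O:4]`. As drawn, from left to right, this step is a loss of carbon dioxide from a 1,3,4-oxathiazol-2-one to a nitrile sulfide. The reactant has two rings joined by one single bond: the furan and a five-membered ring of C5, N8, S9, C1 and O4. Going round that ring, C5 is bonded to N8 and O4 and holds the link to the furan. N8 has no substituent: its two ring neighbours, C5 and S9, are all it bears. S9 likewise carries nothing beyond N8 and C1. C1 is the carbonyl carbon of the ring, with its own carbonyl oxygen outside the ring, and it sits between S9 and O4. The dimethylamide group stands on the furan, away from the reacting ring, and no bond of that group changes. No bond of the furan changes either. Two bonds break, C5-O4 and S9-C1, and these are the two ring bonds that hold C1, O4 and the carbonyl oxygen to the rest. These three atoms leave as carbon dioxide, in which C1-O4 rises to a double bond. The other product keeps the furan and its dimethylamide group, and what is new in it is a chain of three atoms on the furan: C5-N8 is a triple bond, N8 bears a formal positive charge, and S9, with N8 as its one neighbour, bears a formal negative charge. Geometries from B3LYP-D3(BJ)/def2-SVP; on them electronic energies in the gas phase, barriers from the reactant at its lowest located minimum. +1.2 kcal/mol: by so much this step's barrier moves from M06-2X/def2-TZVP, 43.2 kcal/mol, to ωB97M-V/def2-TZVP, 44.4 kcal/mol. For that change the class's median is +1.1 kcal/mol over 170 steps computed alike; eight of ten lie between +0.7 kcal/mol and +1.2 kcal/mol; this step lies at the upper edge of that span. Add the class's median to a barrier at M06-2X/def2-TZVP: in eight of ten or more of these steps the sum lay within 0.4 kcal/mol of the barrier at ωB97M-V/def2-TZVP; on a next step of the class allow for as much. On this step itself 43.2 kcal/mol with the median added gives 44.3 kcal/mol, 0.1 kcal/mol from the 44.4 kcal/mol at ωB97M-V/def2-TZVP: within that allowance; with nothing added the two barriers lie 1.2 kcal/mol apart; this step is itself among the 170 steps counted.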